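Every bond and every stereocentre stays the same on both sides of this step, and start and end share a single drawing: `[N:2](C)([C@H:8]1[CH2:4][CH2:6][C@@H:7]([O:3][C@H:9]1[CH3:1])[O:5]CC#Cc1c(-c2ccccc2)oc2ccccc21)C`. The moving part is the whole ring, C9-C8-C4-C6-C7-O3, closed by the bond from O3 back to C9. The motion is a tetrahydropyran ring moving out of its chair. The ring carries a methyl group C1 on C9 and a dimethylamino group N2 on C8, while C4 and C6 are plain methylene carbons. C7 is an acetal carbon, bonded to the ring oxygen O3 and to the ether oxygen O5, and O5 leads through a propargyl chain to a benzofuran that bears a phenyl group. Both energies and geometries are those of OrbMol v2 (a neural network potential). The chair is the one in which C1 on C9 is equatorial, N2 on C8 is axial and O5 on C7 is axial. Whether this chair is the lower of the two was not computed.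

The forecaster judged the starting chair fairly comfortable, with O5 placed on C7 where a ring oxygen lone pair could donate into the bond from C7 to O5, and took that donation as the main stabilisation, while C1 cost nothing. The only real strain, in this reading, was N2 on C8, a bulky axial group that met a full syn-axial contact only with the axial hydrogen on C6, as the ring oxygen on its other side carried no hydrogen. The forecaster took an unsubstituted tetrahydropyran as the yardstick for both the barrier and the twist-boat energy. Twisting, it was reasoned, could carry N2 and O5 towards pseudo-equatorial or isoclinal positions, relieving the crowding around N2 and lowering both numbers. Against that, twisting weakened the donation into the bond to O5 and brought C1 towards eclipsing with N2 across the C8-C9 bond, adding gauche and torsional strain. These effects were judged nearly to cancel, leaving a small net relief from N2, and the long propargyl benzofuran tail was treated as a spectator apart from minor dispersion changes. The forecast therefore put the barrier slightly below the parent value and the twist-boat somewhat under the parent's energy above the start.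

What does the calculation find? A chair lies at the start and a twist-boat at the end. The total pucker of the ring is 0.52 Å in the chair, 0.57 Å in the transition state and 0.77 Å in the twist-boat. Gas-phase electronic energy is meant, measured from the first minimum. The ring crosses the saddle point over a barrier of 7.3 kcal/mol. The path began from a single starting conformer. From the twist-boat, the ring faces a barrier of 5.0 kcal/mol for the way back. The end lies 2.3 kcal/mol above the start. For the barrier the guess stood at 9.8 kcal/mol, 2.5 kcal/mol too high. The guess for the end minus the start, 5.2 kcal/mol, turned out 2.9 kcal/mol too high. The potential approximates ωB97M-V in def2-TZVPD. All of these figures belong to this single path from the chair to the twist-boat. The other chair lies beyond this step and was not computed.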